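The question is which bonds change in the step `N#[C:3][C@@H:7](O)[C:4](O)=[O:9]>>N#[C:3][O:9]/[C:4](O)=[CH:7]\O` and what barrier belongs to it. As drawn, C7 carries a hydroxyl group, one hydrogen and the cyano group through its carbon C3, and its neighbour C4 is the carbon of a carboxylic acid group, with the carbonyl oxygen O9 and a hydroxyl group. The class of this step gathers steps that start from one molecule, drawn from two public data sets and recomputed at one level, in each of which, as here, a carbon-oxygen bond forms, a carbon-carbon bond breaks, a carbon-carbon single bond becomes a double bond and a carbon-oxygen double bond becomes a single bond. For the class it counts which bonds change and which of them share an atom, nothing else in the molecule; no member has more than 10 non-hydrogen atoms. The reactant is a carboxylic acid in which C7 is a stereocentre with four different groups. The cyano group is bonded to C7 in the reactant and to O9 in the product: C7-C3 breaks and C3-O9 forms. C7-C4 rises to a double bond and C4-O9 drops to a single bond. At the saddle point C3, C7, C4 and O9 form a ring of four atoms. The product is an alkene with oxygen on both of its carbons. Its new bonds are C3-O9 and the double bond C7-C4; C7 now bears a hydroxyl group and one hydrogen, and C4 bears a hydroxyl group and O9, which links it to the cyano group. Both barriers count from the minimum at the reactant end of the path, at B3LYP-D3(BJ)/def2-SVP in the gas phase, with geometries and harmonic frequencies of that level; in this class one molecule passes through the saddle point. The energy that vibrations keep at absolute zero, the zero-point energy, differs between starting point and saddle point: that difference is added to the electronic barrier. For this step the calculation gives 94.6 kcal/mol in electronic energy and 92.9 kcal/mol with zero-point energy: its correction is -1.7 kcal/mol. Counted over 244 of the class's steps, the correction has a median of -2.4 kcal/mol; the middle four fifths reach from -3.3 kcal/mol to -1.3 kcal/mol; the step told here lies inside that range. An estimate for a further step of the class: its electronic barrier with 2.4 kcal/mol taken off, give or take 1.1 kcal/mol; at least four counted steps in five bear that out. On this step the rule predicts 92.2 kcal/mol, the calculation finds 92.9 kcal/mol, 0.7 kcal/mol away, inside the margin.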